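`C[N:3](C)[C:5](C)(C)[NH:9][CH3:6]`

The ring of atoms in which the bonds change holds four members at the saddle point, N3, C5, N9 and C6, and the step is drawn as `C[N:3](C)[C:5](C)(C)[NH:9][CH3:6]>>C[C:5](C)=[NH:9].C[N:3](C)[CH3:6]`. The steps of one class all share one pattern of changing bonds between the same elements; in this step a carbon-nitrogen bond forms, two carbon-nitrogen bonds break and a carbon-nitrogen single bond becomes a double bond; the members are steps that start from one molecule, taken from a public data set and computed anew. The class takes in which changing bonds share an atom and leaves out all else in a structure; in size the members go up to 10 non-hydrogen atoms. The reactant is an open-chain diamine in which both nitrogen atoms are bonded to one carbon. That carbon, C5, bears two methyl groups besides N3 and N9. N3 is a tertiary amine nitrogen with two methyl groups of its own. N9 is a secondary amine nitrogen: it carries one hydrogen and the methyl carbon C6. C6 has three hydrogens, with N9 as its one neighbour among the heavy atoms, and it is the carbon that changes its nitrogen partner. The new bond C6-N3 forms at the tertiary nitrogen. C6-N9 breaks. N3-C5 breaks too, and this parts the molecule into two fragments. C5-N9 rises to a double bond. The products are the imine of acetone, where N9 now bears one hydrogen and C5 as its only carbon, and trimethylamine, where N3 carries three methyl groups, C6 among them. All three species are neutral as drawn. B3LYP-D3(BJ)/def2-SVP, gas phase, for energies, geometries and harmonic frequencies alike; in this class one molecule passes through the saddle point, and both barriers count from the minimum at the reactant end of the path. A barrier with zero-point energy is the electronic barrier plus the change in the energy that vibrations retain at absolute zero. With zero-point energy the barrier of this step reads 83.4 kcal/mol, in electronic energy 86.3 kcal/mol: they differ by the correction, -2.9 kcal/mol. -2.5 kcal/mol is the median correction over 156 of the class's steps, and -3.6 kcal/mol to -1.6 kcal/mol holds four in five of them; the step told here lies inside that range. On a further step of the class take 2.5 kcal/mol off the electronic barrier and keep a margin of 1.1 kcal/mol: that held in at least four of five counted steps. 86.3 kcal/mol less 2.5 kcal/mol leaves 83.8 kcal/mol; computed: 83.4 kcal/mol; the gap, 0.4 kcal/mol, lies inside the margin.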